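`C=C/[CH:3]=[N+:9](/C)[CH2-:4].c1coc(C[C:1]#[CH:7])n1`

Ring to keep in view: five atoms, C3, N9, C4, C7 and C1, three from one partner and two from the other. The reaction as drawn: `C=C/[CH:3]=[N+:9](/C)[CH2-:4].c1coc(C[C:1]#[CH:7])n1>>C=C[C@@H:3]1[N:9](C)[CH2:4][CH:7]=[C:1]1Cc1ncco1`. As drawn, from left to right, this step is a 1,3-dipolar cycloaddition of an azomethine ylide to an alkyne.

Reading the left side: C3 carries a vinyl group and a hydrogen and is double-bonded to N9. N9 carries a methyl group and the formal positive charge. C4 is the methylene end, with the formal negative charge. In the other partner, C1 and C7 are the two alkyne carbons. C7 bears a hydrogen, and C1 bears the methylene link to the oxazole ring.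

Reading the right side: C3 is joined to C1, and C4 is joined to C7. Those are the two new bonds, and they close the ring. N9 stays in the ring between C3 and C4, still with its methyl group, and the formal charges on N9 and C4 are gone. C3-N9 drops to a single bond. N9-C4 is drawn single on both sides. C1-C7 is drawn triple on the left and double on the right, and it is the one double bond of the new ring. The vinyl group on C3 and the side chain on C1 end up on neighbouring ring atoms. C3 is now a stereocentre, drawn with one configuration. The oxazole ring and its methylene link are drawn alike on both sides.

Conventions for these notes: the level is B3LYP-D3(BJ)/def2-SVP in the gas phase, the energies are given in electronic energy and a barrier is counted from the complex of the two partners, unless something else is named. Bond orders are Wiberg bond orders in the IAO basis.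

Atom pairs to watch along the path: C3 with C1, and C4 with C7. In the calculation, 1% of the way along the stretch of the path in which the bonds change, the electronic energy at B3LYP-D3(BJ)/def2-SVP in the gas phase lies 2.6 kcal/mol above the complex of the two partners; C3-C1 measures 2.88 Å (bond order 0.05), C4-C7 measures 2.66 Å (0.08).

Where does the transition state lie? The transition state is reached at 25% of the stretch of the path in which the bonds change.

How high is the climb to it? The calculation gives a barrier of 5.6 kcal/mol at B3LYP-D3(BJ)/def2-SVP in the gas phase, in electronic energy, above the complex of the two partners. Right beside it goes a barrier of 7.0 kcal/mol at ωB97M-V/def2-TZVP//B3LYP-D3(BJ)/def2-SVP in the gas phase, in electronic energy, above the complex of the two partners.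

How much of the change in the forming bonds is done at that saddle point? The two forming bonds have made 21% of their change in bond order at the transition state, on average: by that measure (under 40% early, over 60% late) it is early; where it lies on the way, in per cent of the stretch, is another measure. Along the path the bonds change in one stage.

Next look: C3-C1 and C4-C7 once again. 51% of the way along the stretch of the path in which the bonds change, the electronic energy at B3LYP-D3(BJ)/def2-SVP in the gas phase lies 4.3 kcal/mol below the complex of the two partners; C3-C1 measures 2.36 Å (bond order 0.41), C4-C7 measures 1.91 Å (0.69).

From the point at 51% of that stretch the energy has 65.0 kcal/mol yet to fall to the minimum at the product end of the path. The step has a -69.3 kcal/mol reaction energy at B3LYP-D3(BJ)/def2-SVP in the gas phase, in electronic energy, between the minima at the two ends of the path.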